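The bonds to be made in `C/[CH:8]=[N+:3](/C)[O-:9].FC(F)(F)[N:5]=[CH2:4]>>C[C@H:8]1[N:3](C)[O:9][N:5](C(F)(F)F)[CH2:4]1` are C8-C4, between the two carbons of the reacting double bonds, and O9-N5, between the oxygen of one molecule and the nitrogen of the other. As drawn, from left to right, this step is a 1,3-dipolar cycloaddition of a nitrone to an imine. This way round is one of two ways in which these two partners could add; calculation alone does not settle which way such partners take in an experiment. In the nitrone, C8 carries one hydrogen and a methyl group and is joined by a double bond to N3. N3 bears a formal positive charge, a methyl group and O9, and O9 bears a formal negative charge. In the imine, C4 is a methylene end joined by a double bond to N5, and N5 bears the trifluoromethyl group. C8-N3 drops to a single bond, and C4-N5 drops to a single bond. N3 and O9 carry no formal charge in the product `C[C@@H:8]1[CH2:4][N:5](C(F)(F)F)[O:9][N:3]1C`, a five-membered ring that runs C8, N3, O9, N5, C4. O9 stands between the two ring nitrogens, and C4 is a ring methylene between N5 and C8. C8 is a stereocentre in the product, drawn as one configuration. The zero of every barrier is the separated molecules; a solvent model enters by single points alone, on the geometries optimised in the gas phase; the level is B3LYP-D3(BJ)/def2-SVP throughout, and the kind of energy is electronic. This step has a barrier of 10.3 kcal/mol in a conductor-like polarizable continuum model of acetonitrile and one of 8.4 kcal/mol in the SMD (solvation model based on density) continuum model of acetonitrile, a shift of -1.9 kcal/mol with the change of model. With 65 steps of this class counted, the barrier shifts by a median of -1.1 kcal/mol, in eight of ten steps by -1.7 kcal/mol to -0.6 kcal/mol; this step does not belong to those counted and lies below that span; like most steps that carry a note of their own, this step was left out of the count. Should a further step of the class come up, the barrier in the SMD model of acetonitrile is estimated as the one in the conductor-like model of acetonitrile less 1.1 kcal/mol; the margin that goes with the estimate is 0.6 kcal/mol (so far does the span reach from its median); no error of a continuum model is in that margin, only the spread of the shift; more than half of the median shift is margin here (0.6 kcal/mol of 1.1 kcal/mol): the direction carries to a further step, the size much less so. On the present step 10.3 kcal/mol less 1.1 kcal/mol comes out at 9.2 kcal/mol, while the SMD model of acetonitrile gives 8.4 kcal/mol, and that leaves 0.8 kcal/mol, outside the margin; had nothing been taken off, 1.9 kcal/mol would lie between the two.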